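Do the two new bonds in `FC(F)(F)C=[C:4]=[O:3].CC(C)[C:2](C)=[C:7]=O>>CC(C)[C@:2]1(C)/[C:4](=C/C(F)(F)F)[O:3][C:7]1=O` form in step, and how high is the barrier?

The step drawn here, read from left to right, is a [2+2] cycloaddition of two ketenes to a 4-alkylidene beta-lactone (the diketene type).

Partner A is `[O:3]=[C:4]=CC(F)(F)F`, which bears O3 and C4, and partner B is `C[C:2](=[C:7]=O)C(C)C`, which bears C2 and C7. Start with the drawing. C2 carries a methyl group and an isopropyl group and stands in a double bond to C7, and C7 holds a carbonyl oxygen of its own. C4 stands in a double bond to O3 and in a further double bond to a carbon that bears one hydrogen and the trifluoromethyl group. Two bonds form, C2-C4 and C7-O3. C2-C7 drops to a single bond, and C4-O3 drops to a single bond. The product holds a four-membered ring with one ring oxygen. The carbon with the trifluoromethyl group stays attached to C4 through its double bond, outside the ring, and C7 keeps its carbonyl oxygen. C2 ends as a quaternary stereocentre. Carbon meets carbon at one side of the new ring and carbon meets oxygen at the other: do those two contacts advance at one pace, which partner hands over electrons, and what does it cost to bend each partner into shape?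

Bond orders are Wiberg bond orders in the IAO basis and charges are IAO charges, at B3LYP-D3(BJ)/def2-SVP. The optimised transition state has lengths of 1.68 Å for C2-C4 and 2.40 Å for C7-O3 at the transition state. The product end of the path has a C2-C4 distance of 1.52 Å at the product end of the path and a C7-O3 distance of 1.40 Å. Which of the two new bonds has come further? The bond order of C2-C4 at the transition state, 0.70, is larger than that of C7-O3, 0.13. In terms of progress, C2-C4 has covered 72% of the way to its product bond order at the transition state, and C7-O3 has covered 13% of the way to its product bond order. Along the path C7-O3 lags behind C2-C4. The two drawn double bonds that take part show C2-C7 with a bond order of 1.16 at the transition state and C4-O3 with a bond order of 1.49. Where on the path does this point lie? The two forming bonds have made 42% of their change in bond order on average, and this is a central transition state. The path runs in one stage.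

Which partner hands over electrons? Partner B has given up 0.56 e of charge at the transition state, and partner A has taken up 0.56 e of charge at the transition state. The atom O3 moves from a charge of -0.25 e on O3 at the reactant end of the path to a charge of -0.52 e on O3 at the transition state. Of the two frontier orbital pairings, the gap from the HOMO of partner A to the LUMO of partner B at B3LYP-D3(BJ)/def2-SVP, 6.9 eV, is larger than the gap from the HOMO of partner B to the LUMO of partner A at B3LYP-D3(BJ)/def2-SVP, 3.9 eV.

Now the energies. What follows is free energy (low modes after Grimme, 1 M) at ωB97M-V/def2-TZVP on geometries from B3LYP-D3(BJ)/def2-SVP in the gas phase, with each barrier counted from the separated molecules, wherever nothing else is named. The calculation puts the step at a barrier of 26.9 kcal/mol above the separated molecules, in free energy (low modes after Grimme, 1 M) at ωB97M-V/def2-TZVP//B3LYP-D3(BJ)/def2-SVP in the gas phase. What does it cost, in electronic energy, to bend each partner into shape, and what does their contact return? The 33.8 kcal/mol of electronic energy to distort partner A, the 17.7 kcal/mol of electronic energy to distort partner B and the electronic interaction energy of -38.6 kcal/mol between them add up to the barrier of 12.9 kcal/mol in electronic energy above the separated molecules at B3LYP-D3(BJ)/def2-SVP in the gas phase. The path closes the ring and ends at a reaction energy of -16.0 kcal/mol between the separate, relaxed molecules of the two sides, in free energy (low modes after Grimme, 1 M) at ωB97M-V/def2-TZVP//B3LYP-D3(BJ)/def2-SVP in the gas phase.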